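Student: In `CC(C)(C[CH:9](C)N)[CH:6]=[O:1]>>CC1(C)C[C:9](C)(N)[CH:6]1[OH:1]`, which bonds change, where does the top of the path lie, and how high is it?

Tutor: Begin with what is drawn. The reactant `C[CH:9](N)CC(C)(C)[CH:6]=[O:1]` is an open chain. C9 carries a methyl group, an amino group and the hydrogen H9. C6 is the aldehyde carbon, double-bonded to O1 and bearing a hydrogen of its own. Between C9 and C6 stand a methylene group and a carbon with two methyl groups. The product `CC1(C)C[C:9](C)(N)[CH:6]1[OH:1]` is a ring of four carbons with a hydroxyl group on it. To get there, C9-C6 forms and O1-H9 forms, while C9-H9 breaks. C6-O1 drops to a single bond. The reacting atoms C9, C6, O1 and H9 form a ring of four atoms at the transition state.

What would someone say who had only the structures? The forecaster reasoned that the amino group on C9 lends H9 the character of a hydride, so that C9-H9 should be the easiest bond to loosen. It expected this bond to stretch before O1 captures the hydrogen, and it expected the carbon-carbon bond to close afterwards. The forecaster concluded that the transition state would be late, with a likeness to the ring product. It pictured a path in two stages over one saddle, with hydrogen transfer expected ahead of ring closure. The forecaster thought the two methyl groups on the backbone would help the closure a little. It still expected a large barrier, since so many bonds would have to reorganise at once with no catalyst and since the product ring should be costly.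

Now walk along the computed path. Two conventions come beforehand. For the energies, unless something else is named, an energy here is an electronic energy at B3LYP-D3(BJ)/def2-SVP in the gas phase, and a barrier is counted from the minimum at the reactant end of the path. For the bonds, the bond orders are of Wiberg's kind, in the IAO basis.

Look at the distance between the two carbons that are to be joined, and at where H9 sits between C9 and O1. In the calculation, 23% into the stretch of the path in which the bonds change, the electronic energy at B3LYP-D3(BJ)/def2-SVP in the gas phase stands at 35.2 kcal/mol above the minimum at the reactant end of the path; C9-C6 is 2.28 Å long (bond order 0.06), O1-H9 is 1.93 Å long (0.00), C9-H9 is 1.09 Å long (0.75).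

Next, go to the top of the path and ask the same things of the same three bonds. There, 73% into that stretch the energy stands at 80.6 kcal/mol; C9-C6 is 1.97 Å long (bond order 0.42), O1-H9 is 1.32 Å long (0.27), C9-H9 is 1.53 Å long (0.18).

This point is the saddle point itself: the transition state lies at 73% of the stretch of the path in which the bonds change. Regarding its position, the blind forecast that the transition state would be late does not hold: judged by how far the bond changes have come, the transition state is central.

How do the three bonds compare at this point? By bond order, at the transition state, C9-H9 is further along than C9-C6, and C9-H9 is further along than O1-H9 at the transition state. Along the whole stretch, C9-H9 reaches half of its change at 61% of the stretch of the path in which the bonds change, while O1-H9 reaches half of its change at 78% of that stretch. On the sequence: the blind forecast that C9-H9 would change before O1-H9 along the path has the numbers leaning in its favour: they put C9-H9 ahead, though not by enough on every measure for a firm call. The forecast that the path would run in two stages does not hold: the path runs in one stage.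

That leaves the height. The path's own top corresponds to an 80.6 kcal/mol barrier in electronic energy above the minimum at the reactant end of the path at B3LYP-D3(BJ)/def2-SVP in the gas phase. A single-point energy on the same geometries yields an 82.4 kcal/mol barrier in electronic energy above the minimum at the reactant end of the path at ωB97M-V/def2-TZVP//B3LYP-D3(BJ)/def2-SVP in the gas phase. As for the height, the blind forecast of 48.0 kcal/mol for the barrier in electronic energy above the minimum at the reactant end of the path at B3LYP-D3(BJ)/def2-SVP in the gas phase came out 32.6 kcal/mol too low.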